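`CCC(=O)/[CH:7]=[CH:10]\C.C1CC1[C:8](=[O:9])[O:2][OH:6]>>CCC(=O)[C@H:7]1[C@@H:10](C)[O:6]1.C1CC1[C:8]([OH:9])=[O:2]`

`C/[CH:10]=[CH:7]\CC#N.C1CC1[C:8](=[O:9])[O:2][OH:6]>>C[C@H:10]1[C@@H:7](CC#N)[O:6]1.C1CC1[C:8]([OH:9])=[O:2]`

Read from left to right, both reactions drawn here are of one class: each is an epoxidation of an alkene by a peracid (the Prilezhaev reaction).

The single change between the two structures is the group on C7: a propanoyl group in the propanoyl member, a cyanomethyl group in the cyanomethyl member. In the propanoyl member, the carbonyl carbon of that group is bonded directly to C7; in the cyanomethyl member, a methylene carbon stands on C7 and carries the cyano group. Either way the group sits on a reacting atom, one of the two alkene carbons. The double bond of each alkene joins C7 to C10, and C10 bears a methyl group. The peracid is the same in both reactions: a cyclopropane ring carries C8, and C8 bears the carbonyl oxygen O9 and the oxygen O2, which is joined through O6 to H6. In both members, C10-O6 and C7-O6 form, H6-O9 forms, and O6-H6 and O6-O2 break. C10-C7 drops to a single bond, O2-C8 rises to a double bond and C8-O9 drops to a single bond. None of the bonds within the changed group appears among these. The products are an epoxide, whose ring is closed by C7, C10 and O6 and which keeps the methyl group on C10 and the changed group on C7, and cyclopropanecarboxylic acid, with O2 as its carbonyl oxygen and the former H6 on O9.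

Two barriers that lie 1.0 kcal/mol or less apart count as too close to call; no structure is optimised anew in the solvent model: the geometries are the gas-phase ones; all barriers here are electronic energies from one level, B3LYP-D3(BJ)/def2-SVP; a barrier means, for both members, the height above the separated molecules. The propanoyl member comes to a barrier of 13.1 kcal/mol in the gas phase, the cyanomethyl member to one of 11.5 kcal/mol; between the two lies a gap of 1.6 kcal/mol, the cyanomethyl member being the lower. In a conductor-like polarizable continuum model of acetonitrile the calculation gives 12.5 kcal/mol for the propanoyl member and 9.9 kcal/mol for the cyanomethyl member: the cyanomethyl member has the lower barrier, by 2.6 kcal/mol. With the change of medium the propanoyl member's barrier moves by -0.6 kcal/mol and the cyanomethyl member's by -1.6 kcal/mol; with its sign, as the cyanomethyl member's barrier less the propanoyl member's, the gap reads -1.6 kcal/mol and then -2.6 kcal/mol: a move of 1.0 kcal/mol. Among 539 counted pairs that 397 reactions of the class form, by size, the median move is 1.7 kcal/mol for a barrier and 0.5 kcal/mol for a gap, and eight gaps of ten move by 1.3 kcal/mol or less; among the 380 pairs with a called gap in the gas phase the order is the same in the conductor-like model of acetonitrile for 320, the other way round for 3 and too close to call for 57; this pair is one of those counted. For a further pair of this class, what the gap is in the gas phase serves as the estimate in the conductor-like model of acetonitrile, and eight of ten stay within 1.3 kcal/mol of that; against a gap's 0.5 kcal/mol, a barrier's own median move is 1.7 kcal/mol: twice as much or more; what is counted is what the change of medium does to a pair's gap, not the error of the continuum model. This pair's gap moves by 1.0 kcal/mol, within the allowance of 1.3 kcal/mol; and the order stands: the lower barrier is the cyanomethyl member's in the gas phase and in the conductor-like model of acetonitrile.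

How often such an estimate holds was counted on some computed cases of the class; for further cases it may hold less often.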